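`C[N-:9][N+:5]#[C:3]C(F)(F)F.CCC/[CH:1]=[CH:8]/C`

Start with the ring of five atoms in which the bonds change: N9, N5, C3, C8 and C1. Here is the whole step as drawn, read from left to right: `C[N-:9][N+:5]#[C:3]C(F)(F)F.CCC/[CH:1]=[CH:8]/C>>CCC[C@@H:1]1[N:9](C)[N:5]=[C:3](C(F)(F)F)[C@H:8]1C`.

As drawn, from left to right, this step is a 1,3-dipolar cycloaddition of a nitrile imine to an alkene.

What can you read off the structures? On the left, N9 carries a methyl group and a formal negative charge, N5 carries a formal positive charge, and C3 carries the trifluoromethyl group. In the second molecule, C1 bears the propyl chain and C8 bears a methyl group. Two bonds form, C3-C8 and N9-C1, and these close the ring. C8-C1 drops to a single bond. C3-N5 is drawn triple on the left and double on the right.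

So how high is the barrier? And which number do you mean when you say "the barrier"? One saddle point can carry several correct values, and we shall go through them in turn. Let us fix the setting, unless another is named: electronic energy, ωB97M-V/def2-TZVP//B3LYP-D3(BJ)/def2-SVP, the gas phase, with a barrier measured from the separated molecules.

The calculation finds a barrier that comes to 7.0 kcal/mol above the separated molecules, in electronic energy at ωB97M-V/def2-TZVP//B3LYP-D3(BJ)/def2-SVP in the gas phase.

What happens when the vibrations enter? With zero-point energy in the count, you have a barrier that comes to 7.7 kcal/mol above the separated molecules, in electronic energy with zero-point energy at ωB97M-V/def2-TZVP//B3LYP-D3(BJ)/def2-SVP in the gas phase. Compare the two kinds: the barrier, counted from the separated molecules, moves by 0.7 kcal/mol when electronic energy with zero-point energy takes the place of electronic energy at B3LYP-D3(BJ)/def2-SVP in the gas phase: the two values count as about the same.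

Now take enthalpy. This step has a barrier that comes to 7.4 kcal/mol above the separated molecules, in enthalpy at ωB97M-V/def2-TZVP//B3LYP-D3(BJ)/def2-SVP in the gas phase. Once again, the barrier, counted from the separated molecules, moves by 0.4 kcal/mol when enthalpy takes the place of electronic energy at B3LYP-D3(BJ)/def2-SVP in the gas phase: the two values count as about the same.

Next comes the quantity that enters the rate of a step: the cost of reaching the saddle point once heat and thermal motion are both counted at a fixed temperature.

What do you get for it? The harmonic treatment yields a barrier that comes to 22.3 kcal/mol above the separated molecules, in free energy (harmonic, 1 atm) at ωB97M-V/def2-TZVP//B3LYP-D3(BJ)/def2-SVP in the gas phase. Set against the electronic value, the barrier, counted from the separated molecules, rises by 15.3 kcal/mol when free energy (harmonic, 1 atm) takes the place of electronic energy at B3LYP-D3(BJ)/def2-SVP in the gas phase.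

And the treatment of the low modes? Here you find a barrier that comes to 22.3 kcal/mol above the separated molecules, in free energy (low modes after Grimme, 1 atm) at ωB97M-V/def2-TZVP//B3LYP-D3(BJ)/def2-SVP in the gas phase. On this treatment, the barrier, counted from the separated molecules, rises by 15.3 kcal/mol when free energy (low modes after Grimme, 1 atm) takes the place of electronic energy at B3LYP-D3(BJ)/def2-SVP in the gas phase.

One choice remains, the standard state. The harmonic route now yields a barrier that comes to 20.4 kcal/mol above the separated molecules, in free energy (harmonic, 1 M) at ωB97M-V/def2-TZVP//B3LYP-D3(BJ)/def2-SVP in the gas phase. In the comparison, the barrier, counted from the separated molecules, rises by 13.4 kcal/mol when free energy (harmonic, 1 M) takes the place of electronic energy at B3LYP-D3(BJ)/def2-SVP in the gas phase. The route with treated low modes yields a barrier that comes to 20.4 kcal/mol above the separated molecules, in free energy (low modes after Grimme, 1 M) at ωB97M-V/def2-TZVP//B3LYP-D3(BJ)/def2-SVP in the gas phase. For this last kind, the barrier, counted from the separated molecules, rises by 13.4 kcal/mol when free energy (low modes after Grimme, 1 M) takes the place of electronic energy at B3LYP-D3(BJ)/def2-SVP in the gas phase.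

Where does the step lead?

The step has a reaction energy of -63.2 kcal/mol between the minima at the two ends of the path, in electronic energy at B3LYP-D3(BJ)/def2-SVP in the gas phase.

The step shows a reaction energy of -69.5 kcal/mol between the minima at the two ends of the path, in electronic energy at ωB97M-V/def2-TZVP//B3LYP-D3(BJ)/def2-SVP in the gas phase.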